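`[H]/N=[C:5](\[N:9]=[C:3]=O)[N:7](C)C`

Let us start with the bonds. N7-C3 forms and N7-C5 breaks, and that is the whole change in connectivity. Look at the labelled reactant, `[H]/N=[C:5](\[N:9]=[C:3]=O)[N:7](C)C`. The dimethylamino nitrogen N7 sits on C5, C5 is joined to N9, and N9 carries the isocyanate carbon C3. In the product, `C[N:7](C)[C:3](=O)[N:9]=[C:5]=N`, the same N7 sits on C3. So the dimethylamino group has moved from one carbon to the other, across N9.

What else do the drawings show? N9-C3 drops to a single bond, and C5-N9 rises to a double bond. N9 stays where it is and keeps both its neighbours.

Which atoms take part at the saddle point? N7, C5, N9 and C3, so the reacting atoms there form a ring of four atoms.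

Now you need an energy, and an energy needs a convention. Here it is: barriers are counted from the minimum at the reactant end of the path; unless something else is named they are given in electronic energy, in the gas phase, at B3LYP-D3(BJ)/def2-SVP. The saddle point and the minima on both sides of it were optimised at B3LYP-D3(BJ)/def2-SVP, and every other level is a single point on those geometries.

Two questions are open. How high is the climb to this four-atom ring at the geometry's own level? And how much does the number move when you change the level?

For the climb, the calculation gives a barrier of 31.6 kcal/mol in electronic energy above the minimum at the reactant end of the path at B3LYP-D3(BJ)/def2-SVP in the gas phase. Take away the dispersion term and the calculation gives a barrier of 32.4 kcal/mol in electronic energy above the minimum at the reactant end of the path at B3LYP/def2-SVP//B3LYP-D3(BJ)/def2-SVP in the gas phase. Go on to the next level, and it gives a barrier of 31.9 kcal/mol in electronic energy above the minimum at the reactant end of the path at M06-2X/def2-TZVP//B3LYP-D3(BJ)/def2-SVP in the gas phase. The last level in the row gives a barrier of 29.9 kcal/mol in electronic energy above the minimum at the reactant end of the path at ωB97M-V/def2-TZVP//B3LYP-D3(BJ)/def2-SVP in the gas phase.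

What about the two ends of the path? The atoms are the same and only the place of one group differs. At the geometry's own level the calculation gives a reaction energy of -1.1 kcal/mol in electronic energy between the minima at the two ends of the path at B3LYP-D3(BJ)/def2-SVP in the gas phase. Next comes a reaction energy of -1.9 kcal/mol in electronic energy between the minima at the two ends of the path at B3LYP/def2-SVP//B3LYP-D3(BJ)/def2-SVP in the gas phase. Then the calculation gives a reaction energy of -0.5 kcal/mol in electronic energy between the minima at the two ends of the path at M06-2X/def2-TZVP//B3LYP-D3(BJ)/def2-SVP in the gas phase, and finally a reaction energy of -0.6 kcal/mol in electronic energy between the minima at the two ends of the path at ωB97M-V/def2-TZVP//B3LYP-D3(BJ)/def2-SVP in the gas phase.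

Now the shifts of the barrier, in the same order. What does the dispersion term do? By the calculation, at B3LYP-D3(BJ)/def2-SVP, in electronic energy, the D3(BJ) dispersion term moves the barrier, counted from the minimum at the reactant end of the path, by 0.8 kcal/mol, which counts as about the same. And the next level? Here, in electronic energy in the gas phase, the change from B3LYP-D3(BJ)/def2-SVP to M06-2X/def2-TZVP//B3LYP-D3(BJ)/def2-SVP moves the barrier, counted from the minimum at the reactant end of the path, by 0.2 kcal/mol, which counts as about the same. For the last one, in electronic energy in the gas phase, the change from B3LYP-D3(BJ)/def2-SVP to ωB97M-V/def2-TZVP//B3LYP-D3(BJ)/def2-SVP lowers the barrier, counted from the minimum at the reactant end of the path, by 1.7 kcal/mol.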